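`CC1(C[CH3:6])N=N1.O=[C:2]=[NH:5]`

Which bonds have to be made and broken in this step, with C6-C2 and N5-H6 to form and C6-H6 to break, and what does its barrier come to?

Let us start from the drawing: `CC1(C[CH3:6])N=N1.O=[C:2]=[NH:5]>>CC1(C[CH2:6][C:2](=O)[NH2:5])N=N1`.

In this step, as in every member of its class, a carbon-carbon bond forms, a hydrogen-nitrogen bond forms, a carbon-hydrogen bond breaks and a carbon-nitrogen double bond becomes a single bond; the members are steps that start from two molecules, all from a public data set and recomputed here. The sorting looks at the changing bonds and at which of them share an atom, at nothing beyond in the molecules; the members hold up to 10 non-hydrogen atoms.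

The molecule on the left is a diazirine: a ring of three atoms, one carbon and two nitrogens, with a double bond between the nitrogens. Its ring carbon carries a methyl group and an ethyl group. C6 is the terminal carbon of that ethyl group, and H6 is one of the three hydrogens on it. The partner is isocyanic acid, whose central carbon C2 has a double bond to oxygen and a double bond to N5, and N5 carries one hydrogen of its own. C6-C2 forms, joining the two molecules. C6-H6 breaks and N5-H6 forms, which puts H6 on the nitrogen. C2-N5 drops to a single bond. At the saddle point the reacting atoms C6, H6, N5 and C2 form a ring of four atoms. New in the product is a primary amide at the end of the chain: C6 is a methylene carbon bonded to C2, C2 bears the carbonyl oxygen and N5, and N5 bears two hydrogens, the former H6 among them.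

Measured from the separated molecules, the two barriers share one level, B3LYP-D3(BJ)/def2-SVP in the gas phase, which also gave geometries and harmonic frequencies; in this class two molecules meet at the saddle point. Vibrations keep half a quantum each even at absolute zero: the zero-point energy; its change on the way to the saddle point goes into the barrier. In electronic energy the barrier is 65.3 kcal/mol, with zero-point energy 63.9 kcal/mol: this step's correction comes to -1.4 kcal/mol. Over 75 counted steps of the class: a median correction of -1.8 kcal/mol, -2.5 kcal/mol to -0.5 kcal/mol for four in five; this step's correction lies inside that range. An estimate for a further step of the class: its electronic barrier with 1.8 kcal/mol taken off, give or take 1.3 kcal/mol; at least four counted steps in five bear that out. 65.3 kcal/mol less 1.8 kcal/mol leaves 63.5 kcal/mol; computed: 63.9 kcal/mol; the gap, 0.4 kcal/mol, lies inside the margin.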